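`Fc1ccc([C:1]#[N+:2][O-:6])cc1.C[C:9]#[CH:3]`

Only one position changes in this series: the group on C9, which is methyl, methoxymethyl, cyclopropyl, chloro or bromo. The methyl member serves as the drawn case: `Fc1ccc([C:1]#[N+:2][O-:6])cc1.C[C:9]#[CH:3]>>C[c:9]1[c:1](-c2ccc(F)cc2)[n:2][o:6][cH:3]1`. The partner `[O-:6][N+:2]#[C:1]c1ccc(F)cc1` is shared by all five members. It carries a fluorophenyl ring on C1, with C1 triply bonded to N2, and N2 bonded to O6, which bears the formal negative charge. The other partner is a terminal alkyne, here `[CH:3]#[C:9]C`, with C9 and C3 joined by a triple bond and a hydrogen on C3. In every member two bonds form, C1-C9 and O6-C3, and the reacting atoms make a ring of five atoms at the transition state. The product, here `C[c:9]1[cH:3][o:6][n:2][c:1]1-c1ccc(F)cc1`, has the fluorophenyl ring on C1 and the varied group on C9. The variation therefore sits directly on a reacting atom, the alkyne carbon that bonds to C1.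

The five members fall into two groups as drawn. In three of them, carbon is the atom attached to C9: the methyl group, the methoxymethyl group of `[CH:3]#[C:9]COC`, whose oxygen stands one methylene away from C9, and the cyclopropyl group of `[CH:3]#[C:9]C1CC1`, joined through one ring carbon. In the other two, a halogen sits on C9 itself, chlorine in `C#CCl` and bromine in `C#CBr`.

How high is the barrier, and how far does it move when the group on C9 changes? Unless something else is named, barriers are counted from the separated molecules and given in electronic energy, in the gas phase, at ωB97M-V/def2-TZVP//B3LYP-D3(BJ)/def2-SVP. Among the carbon-attached groups, the barrier in electronic energy above the separated molecules at ωB97M-V/def2-TZVP//B3LYP-D3(BJ)/def2-SVP in the gas phase for the methyl member, 16.6 kcal/mol, is higher than that for the methoxymethyl member, 14.2 kcal/mol. Set side by side across the two groups, the barrier in electronic energy above the separated molecules at ωB97M-V/def2-TZVP//B3LYP-D3(BJ)/def2-SVP in the gas phase for the cyclopropyl member, 15.6 kcal/mol, and that for the chloro member, 16.0 kcal/mol, are about the same. The bromo group on C9 comes with a 15.0 kcal/mol barrier in electronic energy above the separated molecules at ωB97M-V/def2-TZVP//B3LYP-D3(BJ)/def2-SVP in the gas phase for the bromo member. These values span a range of 2.4 kcal/mol between the lowest and the highest value of the barrier in electronic energy above the separated molecules at ωB97M-V/def2-TZVP//B3LYP-D3(BJ)/def2-SVP in the gas phase in the series.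

Which other quantity changes from member to member along with these barriers? The reaction energy comes next, for all five members. In rising order of the reaction energy in electronic energy between the separate, relaxed molecules of the two sides at ωB97M-V/def2-TZVP//B3LYP-D3(BJ)/def2-SVP in the gas phase: the bromo member, -86.3 kcal/mol, and the chloro member, -86.3 kcal/mol, and the methoxymethyl member, -85.5 kcal/mol, about the same; the cyclopropyl member, -82.6 kcal/mol; the methyl member, -81.4 kcal/mol.

How far have the two new bonds come at the transition state? The charges are IAO charges and the bond orders are of Wiberg's kind, in the IAO basis, at B3LYP-D3(BJ)/def2-SVP. C1-C9 stands at 22% of its change in bond order at the transition state of the methyl member, and O6-C3 stands at 20% of its change in bond order. C1-C9 and O6-C3 are about equally far along at the transition state of the methyl member. Among the halogen-bearing members, C1-C9 stands at 20% of its change in bond order at the transition state of the bromo member, and O6-C3 stands at 19% of its change in bond order. C1-C9 and O6-C3 are about equally far along at the transition state of the bromo member. As for the position along the path, the transition state is early in all five members.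

The charges at the transition state remain. At the oxygen end of the forming ring, the calculation has O6 with a charge of -0.31 e at the transition state of the methyl member and O6 with a charge of -0.29 e at the transition state of the bromo member. The charge on C9 itself, the carbon that bears the varied group, comes next. In rising order of the charge on C9 at the transition state: the bromo member, -0.21 e; the chloro member, -0.14 e; the methoxymethyl member, -0.10 e; the cyclopropyl member, -0.07 e, and the methyl member, -0.06 e, about the same. Does the charge on C9 go along with the barrier in these members? Among the five members, in three of the four pairs that differ in both, the lower barrier in electronic energy above the separated molecules at ωB97M-V/def2-TZVP//B3LYP-D3(BJ)/def2-SVP in the gas phase goes with the more negative charge on C9 at the transition state, in the other one with the less negative.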